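The groups on and next to the reacting atoms can be read straight from the structures as drawn: `C/[C:6]([N:1]=[N+:9]=[N-:8])=[N:7]\c1ccc(-c2ccccc2F)cc1>>C[c:6]1[n:1][n:9][n:8][n:7]1-c1ccc(-c2ccccc2F)cc1`. As drawn, from left to right, this step is an azide-tetrazole ring closure.

On the left stands the open-chain reactant `C/[C:6]([N:1]=[N+:9]=[N-:8])=[N:7]\c1ccc(-c2ccccc2F)cc1`, on the right the product `C[c:6]1[n:1][n:9][n:8][n:7]1-c1ccc(-c2ccccc2F)cc1`. C6 is the one carbon among the reacting atoms. It bears a methyl group, and the methyl group stays on C6 in the product. C6 also carries the azide through N1, and it is joined to N7 by a double bond. The azide is a chain of three nitrogens, N1, N9 and N8, with N1 attached to carbon, the formal positive charge on N9 and the formal negative charge on the terminal N8. N7 bears an aryl group: a benzene ring attached directly to N7, which carries at its para position a second benzene ring. That second ring has a fluorine ortho to the link between the two rings. The aryl group remains on N7 in the product, and neither benzene ring has an atom among the reacting atoms.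

Reactant and product hold the same atoms, and nothing enters or leaves. Going from left to right, the terminal N8 of the azide becomes bonded to N7: N7-N8 forms, and it is the one new bond of the step. C6-N1, a single bond as drawn in the reactant, gains double-bond character. Written with localised bonds in the product, N7-C6 and N1-N9 each drop to a single bond. The product is drawn with no formal charges.

The product has a ring of five atoms, four nitrogens and one carbon. Going round it, the atoms stand in the order C6, N1, N9, N8, N7, and the link from N7 back to C6 completes the circuit. In this ring C6 keeps the methyl group and stands between N1 and N7, while N7 keeps the aryl group and stands between C6 and N8.

How far has N7-N8 come at the saddle point of this step, on the path traced down to both ends?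

Counted from the minimum at the reactant end of the path, the energies are electronic, at B3LYP-D3(BJ)/def2-SVP in the gas phase; how far a bond has come is measured by the share made of its change in Wiberg bond order from end to end of the path. The step has a barrier of 14.1 kcal/mol and a reaction energy of -11.8 kcal/mol. The saddle point in numbers: N7-N8 2.17 Å (bond order 0.33). The forming bond has come 24% of its way at the saddle point; the 382 steps of its class computed alike show a median of 36%, eight of ten between 23% and 39%: this step lies at the lower edge of that span, within a point of its end. Halved at the median of their reaction energies, +0.9 kcal/mol, these steps show a median of 25% at the saddle points of the half with the lower reaction energies and of 38% in the other half: in this class the bonds have come less far at the saddle points of the steps with the lower reaction energies; this step is of the half with the lower reaction energies. Its class beside two others computed alike, in the order of their median reaction energies; each gives that median and the median of how far the bonds have come at the saddle points: 65 steps of the kind a loss of carbon dioxide from a dioxazolone to an isocyanate (the Lossen type): -46.0 kcal/mol, 45%; 251 steps of the kind a [2+2] cycloaddition of two ketenes to a 4-alkylidene beta-lactone (the diketene type): -30.8 kcal/mol, 33%; this step's own class, 382 steps: +0.9 kcal/mol, 36%. On a next step of this step's class allow for 13 points to either side of the class's median: eight of ten or more of its steps lie within that; less far the lower that next step's reaction energy. At the more reliable ωB97M-V/def2-TZVP the median reaction energy for this step's class would be about -5 kcal/mol in place of +0.9 kcal/mol, so over half of the steps counted for it are downhill, not uphill.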